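Start at the reactant end of the path, where every bond still stands as drawn on the left. The reaction is `N#CC[C:4]#[N+:7][N-:1][C:8](C(F)(F)F)=[CH2:2]>>N#CC[C:4]1=[N:7][N:1]=[C:8](C(F)(F)F)[CH2:2]1`. The step drawn here, read from left to right, is a 1,5-electrocyclisation of an N-vinyl nitrile imine.

I read the left side atom by atom, the way I read any substrate. C4 carries a cyanomethyl group and is triple-bonded to N7, which bears the formal plus charge. N7 is joined to N1, which bears the formal minus charge. N1 is joined to C8. C8 carries the trifluoromethyl group and is double-bonded to C2, a methylene end. The nitrile imine unit is the run C4, N7, N1, and the vinyl unit on N1 is C8 and C2.

The right side holds a five-membered ring and carries no formal charges. Its ring members are C4, N7, N1, C8 and C2. The one new bond is C4-C2. C8-C2 drops to a single bond. N1-C8 rises to a double bond. C4-N7 is drawn triple on the left and double on the right. The cyano group and the trifluoromethyl group stand outside the ring.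

The drawing leaves open where the top of the climb lies, how high it is, and how far C4-C2 has come there. Throughout, the bond orders are of Wiberg's kind, in the IAO basis. For the energies, what follows is electronic energy at B3LYP-D3(BJ)/def2-SVP in the gas phase, with each barrier counted from the minimum at the reactant end of the path, wherever nothing else is named.

The atoms to watch along the path are C4 and C2. 25% into the stretch of the path in which the bonds change, the electronic energy at B3LYP-D3(BJ)/def2-SVP in the gas phase stands at 18.6 kcal/mol above the minimum at the reactant end of the path; C4-C2 is 2.43 Å long (bond order 0.29).

Where does the transition state lie? 30% of the stretch of the path in which the bonds change lies before the transition state.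

How high is that transition state? The climb to it comes out as an 18.9 kcal/mol barrier in electronic energy above the minimum at the reactant end of the path at B3LYP-D3(BJ)/def2-SVP in the gas phase. Right beside it stands a 15.1 kcal/mol barrier in electronic energy above the minimum at the reactant end of the path at ωB97M-V/def2-TZVP//B3LYP-D3(BJ)/def2-SVP in the gas phase.

How far has C4-C2 come at the transition state? Early or late is judged here by the bond order: the forming bond has come 27% of its way at the transition state (early under 40%, late over 60%), which makes it early; the place on the way, in per cent of the stretch, is a second measure. The path has a single stage.

Where does C4-C2 reach the midpoint of its change? C4-C2 reaches half of its change at 48% of the stretch of the path in which the bonds change.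

The bond to look at again is C4-C2. 100% into the stretch of the path in which the bonds change, the electronic energy at B3LYP-D3(BJ)/def2-SVP in the gas phase stands at 24.5 kcal/mol below the minimum at the reactant end of the path; C4-C2 is 1.63 Å long (bond order 0.97). At 100% of that stretch the path is not yet at its end: the energy there lies 15.3 kcal/mol above the minimum at the product end of the path. For the step as drawn, the calculation gives a reaction energy of -39.8 kcal/mol in electronic energy between the minima at the two ends of the path at B3LYP-D3(BJ)/def2-SVP in the gas phase. With the geometries unchanged, a better level, ωB97M-V/def2-TZVP, gives this step a reaction energy of -51.6 kcal/mol.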